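`C[C:8](=O)[O:1]/[CH:2]=[C:9](/C1CCCC1)[C:7](C)=[O:3]>>C[C:8](=O)[O:3]/[C:7](C)=[C:9](/C1CCCC1)[CH:2]=[O:1]`

`C[C:8](=O)[O:1]/[CH:2]=[C:9](/CC#N)[C:7](C)=[O:3]>>C[C:8](=O)[O:3]/[C:7](C)=[C:9](/CC#N)[CH:2]=[O:1]`

Taken from left to right as drawn, the one reaction is a 1,5-shift of an acyl group between the two oxygens of an enol ester of a 1,3-dicarbonyl compound and so is the other.

Same in both the cyclopentyl member and the cyanomethyl member: an acetyl group with C8 as its carbonyl carbon, and the chain O1, C2, C9, C7, O3, with a methyl group on C7. Left-hand side of each: an enol ester, with the acetyl group on O1, C2 carrying one hydrogen, and C7 a ketone carbon with O3 as its carbonyl oxygen. Right-hand side of each: again an enol ester, now with the acetyl group on O3, and C2 an aldehyde carbon with O1 as its carbonyl oxygen. New on the right, the O3-C8 bond forms. Gone from the left, the O1-C8 bond breaks. Along the chain, as drawn, C2-O1 rises to a double bond and C7-C9 rises to a double bond, while O3-C7 drops to a single bond and C9-C2 drops to a single bond. The one changed group stands on C9: a cyclopentyl ring in the cyclopentyl member, a cyanomethyl group in the cyanomethyl member. On both sides of each reaction it sits directly on C9, an atom whose bonds to C2 and C7 change. The cyano group is attached through a methylene carbon, one atom away from C9.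

One definition serves both members: right-hand side less left-hand side, taken between the reactant and the product, each at its lowest located minimum; lower means further towards the negative; at 1.0 kcal/mol or less apart, two reaction energies are too close to call; the reaction energies compared are electronic ones, from the single level B3LYP-D3(BJ)/def2-SVP; structures are not part of the comparison: reactants and products are the gas-phase ones in both media.

In the gas phase, 5.5 kcal/mol is computed as the reaction energy of the cyclopentyl member, 3.8 kcal/mol as that of the cyanomethyl member: the cyanomethyl member is lower in reaction energy by 1.7 kcal/mol.

The cyclopentyl member's reaction energy in a conductor-like polarizable continuum model of acetonitrile amounts to 5.3 kcal/mol, the cyanomethyl member's to 3.6 kcal/mol, so that the cyanomethyl member lies 1.7 kcal/mol lower.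

Subtracting the cyclopentyl member's reaction energy from the cyanomethyl member's gives the energy of a formal exchange: the cyanomethyl member's reaction forwards, the cyclopentyl member's backwards.

Putting the conductor-like model of acetonitrile in place of the gas phase shifts the cyclopentyl member's reaction energy by -0.2 kcal/mol and the cyanomethyl member's by -0.2 kcal/mol: the difference stays at -1.7 kcal/mol, the same to the tenth.

The count for this class covers 292 pairs built from 222 reactions: a pair's difference changes by a median of 0.3 kcal/mol, against 0.2 kcal/mol for a reaction energy alone, both as sizes; in eight pairs out of ten the change is 0.9 kcal/mol or less; a lower member is named in the gas phase in 76 pairs; in the conductor-like model of acetonitrile that member stays lower in 55, gives way in none, and the call is too close in 21; that count includes this pair.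

For one more pair from the class, take the difference as it stands in the gas phase and use that value in the conductor-like model of acetonitrile: eight pairs out of ten stay within 0.9 kcal/mol; in 55 of the 76 ranked pairs the lower member stays the same; for a single reaction energy the median shift, 0.2 kcal/mol, is not above the 0.3 kcal/mol by which a difference changes; the accuracy of the continuum model is not what these counts test.

The rule holds exactly here: the difference is the same to the tenth at both settings; the cyanomethyl member stays the lower member, in the gas phase and in the conductor-like model of acetonitrile.

How often such an estimate holds was counted on some computed cases of the class; for further cases it may hold less often.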